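Take the reaction `C1CC1[N+:1](=[CH2:2])[O-:7].Clc1cccc([C:5]#[N:4])c1>>Clc1cccc([C:5]2=[N:4][CH2:2][N:1](C3CC3)[O:7]2)c1` and read off what sits at the reacting atoms. As drawn, from left to right, this step is a 1,3-dipolar cycloaddition of a nitrone to a nitrile.

What do you see on the nitrone? Its reacting chain is C2, N1 and O7. C2 is a methylene end with two hydrogens and no other substituent, and it is double-bonded to N1. N1 is the middle atom of the chain: it carries the formal positive charge and the cyclopropyl group, a three-membered ring of carbons. O7 is bonded to N1 alone and carries the formal negative charge.

And the other molecule? It is a benzene ring with two substituents, a cyano group and a chlorine, meta to each other. C5 is the cyano carbon, bonded to the benzene ring and triple-bonded to N4. N4 bears nothing else.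

Which bonds must change? Two new bonds form: C2-N4 joins the methylene carbon to the cyano nitrogen, and O7-C5 joins the nitrone oxygen to the cyano carbon. C2-N1 drops to a single bond, and N4-C5 drops from a triple to a double bond. What of N1-O7? You will find it drawn as a single bond on both sides. At the saddle point the reacting atoms form a ring of five atoms.

The product holds a new ring of five atoms, with no formal charges. In that ring C5 bears the chlorophenyl group and keeps its double bond to N4, while C2 is a methylene between two nitrogens, and N1 still bears the cyclopropyl group.

Counted from the separated molecules: electronic energies, gas phase, geometries from B3LYP-D3(BJ)/def2-SVP throughout. Between B3LYP-D3(BJ)/def2-SVP and ωB97M-V/def2-TZVP this step's barrier moves by +3.2 kcal/mol: from 9.2 kcal/mol to 12.4 kcal/mol. Of its class 49 steps are computed alike: for them that move has a median of +3.2 kcal/mol, and eight of ten lie between +1.3 kcal/mol and +4.0 kcal/mol: this step lies inside that span. What to allow for on a next step of this class computed alike: 1.9 kcal/mol around the barrier at B3LYP-D3(BJ)/def2-SVP with the class's median added, as in eight of ten or more of these steps. On this step itself 9.2 kcal/mol with the median added gives 12.4 kcal/mol, 0.0 kcal/mol from the 12.4 kcal/mol at ωB97M-V/def2-TZVP: within that allowance; without the median added the miss is 3.2 kcal/mol; this step is one of the 49 steps counted.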